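Let us start with what stands on the board. One molecule is `[CH:4]#[N+:7][NH-:5]`, three heavy atoms in a row: a carbon C4 carrying one hydrogen, a central nitrogen N7 drawn with a positive formal charge, and an end nitrogen N5 with one hydrogen and a negative formal charge. The other molecule is `[CH2:6]=[C:9](NC(C)=O)C(=O)OC`. Its double bond joins a methylene end, C6, to C9, and C9 carries both a methyl ester group and an acetamido group. In the product `COC(=O)[C@@:9]1(NC(C)=O)[CH2:6][CH:4]=[N:7][NH:5]1` we see a ring of five atoms as drawn. Two new bonds are needed for that: C4-C6 forms, and N5-C9 forms. The double bond C6-C9 drops to a single bond, the triple bond C4-N7 drops to a double bond, and the formal charges are gone.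

What would someone say who has only these drawings? The forecaster pictured both new bonds closing in one transition state. It reasoned that the three-atom partner is a high-energy species with a small frontier-orbital gap toward this alkene, so that the barrier should be low. The forecaster thought that the two substituents on the carbon that bonds to nitrogen should add somewhat to that barrier. For the overall energy, the forecaster argued that one carbon-carbon pi bond and one weak pi bond of the three-atom partner are traded for two strong sigma bonds. It also expected the loss of the charge separation to help, so the reaction should release a great deal of energy.

Now we need a convention for the energies: the level is ωB97M-V/def2-TZVP//B3LYP-D3(BJ)/def2-SVP in the gas phase and the energies are given in electronic energy, unless something else is named; a barrier is counted from the separated molecules. The reacting atoms form a ring of five atoms at the saddle point, with the ester carbonyl group s-trans to the double bond C6-C9, and the calculation finds a barrier of 2.2 kcal/mol in electronic energy above the separated molecules at ωB97M-V/def2-TZVP//B3LYP-D3(BJ)/def2-SVP in the gas phase. On the height of this saddle point, the blind forecast of 11.0 kcal/mol for the barrier in electronic energy above the separated molecules at ωB97M-V/def2-TZVP//B3LYP-D3(BJ)/def2-SVP in the gas phase lies 8.8 kcal/mol over the calculated value. For the whole step we have a reaction energy of -64.4 kcal/mol in electronic energy between the separate, relaxed molecules of the two sides at ωB97M-V/def2-TZVP//B3LYP-D3(BJ)/def2-SVP in the gas phase. The blind forecast of -52.0 kcal/mol for the reaction energy in electronic energy between the separate, relaxed molecules of the two sides at ωB97M-V/def2-TZVP//B3LYP-D3(BJ)/def2-SVP in the gas phase lies 12.4 kcal/mol over the calculated value.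

That was one way of quoting the barrier of this saddle point. Keeping the structures fixed, on the geometries optimised at B3LYP-D3(BJ)/def2-SVP, the saddle point's and those of the minima on both sides, the barrier in electronic energy above the separated molecules in the gas phase comes to -1.9 kcal/mol at B3LYP-D3(BJ)/def2-SVP, -0.1 kcal/mol at M06-2X/6-31G(d), 3.2 kcal/mol at M06-2X/def2-TZVP, 1.3 kcal/mol at ωB97X-D/def2-SVP and 2.2 kcal/mol at ωB97M-V/def2-TZVP. We can write the same thing as shifts. To begin, in electronic energy in the gas phase, the change from B3LYP-D3(BJ)/def2-SVP to M06-2X/6-31G(d)//B3LYP-D3(BJ)/def2-SVP raises the barrier, counted from the separated molecules, by 1.8 kcal/mol. Beside it on the board, in electronic energy in the gas phase, the change from B3LYP-D3(BJ)/def2-SVP to M06-2X/def2-TZVP//B3LYP-D3(BJ)/def2-SVP raises the barrier, counted from the separated molecules, by 5.1 kcal/mol. Next, in electronic energy in the gas phase, the change from B3LYP-D3(BJ)/def2-SVP to ωB97X-D/def2-SVP//B3LYP-D3(BJ)/def2-SVP raises the barrier, counted from the separated molecules, by 3.2 kcal/mol.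

The medium comes at the end. For acetonitrile, going from the gas phase to a conductor-like polarizable continuum model of acetonitrile at B3LYP-D3(BJ)/def2-SVP, in electronic energy, raises the barrier, counted from the separated molecules, by 2.9 kcal/mol, and going from the gas phase to the SMD (solvation model based on density) continuum model of acetonitrile at B3LYP-D3(BJ)/def2-SVP, in electronic energy, raises the barrier, counted from the separated molecules, by 1.9 kcal/mol. For toluene, going from the gas phase to a conductor-like polarizable continuum model of toluene at B3LYP-D3(BJ)/def2-SVP, in electronic energy, raises the barrier, counted from the separated molecules, by 1.6 kcal/mol, and going from the gas phase to the SMD (solvation model based on density) continuum model of toluene at B3LYP-D3(BJ)/def2-SVP, in electronic energy, moves the barrier, counted from the separated molecules, by 0.6 kcal/mol, which counts as about the same.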